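The forecaster could see the drawn structures, the bonds that change, the level and the medium; it could see no number of the calculation. Everything starts from this reaction: `C[C:7](=[N:9]/N)/[C:5](C)=[C:1](\C)O>>C[C:7]1=[C:5](C)[C:1](C)(O)[N:9]1N`.

On the left stands an open chain. C1 carries a methyl group and a hydroxyl group and is double-bonded to C5, which carries a methyl group and is joined to C7. C7 carries a methyl group and is double-bonded to N9, and N9 carries an amino group. On the right, the new bond C1-N9 closes a ring of four atoms: C7, C5, C1 and N9. C1-C5 drops to a single bond, C7-C5 rises to a double bond, and C7-N9 drops to a single bond.

What can be inferred from the drawing alone? The forecaster pictured an electrocyclic closure of a diene containing one nitrogen. It reasoned that a conjugated open chain would be traded for a four-membered ring holding a double bond, so the step should be appreciably uphill. The forecaster argued that the amino and hydroxyl groups would leave the two chain ends a poor donor-acceptor pair, so polar help with the barrier should be weak. It thought the hydroxyl group should ease the cost slightly at the product carbon. It reasoned that so uphill a step should put the transition state toward the product, with the ring largely formed. The forecaster concluded with a figure for the barrier, a figure for the forming C1-N9 distance and a late transition state.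

What has to be known to test all this? The energies, the length of the new bond and the progress of the bonds at the saddle point. Does the path pause anywhere on the way? The path has a single stage.

For what comes next, unless something else is named, an energy here is an electronic energy at M06-2X/def2-TZVP on geometries from B3LYP-D3(BJ)/def2-SVP in the gas phase, and a barrier is counted from the minimum at the reactant end of the path. Where do the two ends of the path lie against each other? The calculation arrives at a reaction energy in electronic energy between the minima at the two ends of the path at M06-2X/def2-TZVP//B3LYP-D3(BJ)/def2-SVP in the gas phase that comes to 15.8 kcal/mol.

How high is the saddle point? The climb comes out as a 60.0 kcal/mol barrier in electronic energy above the minimum at the reactant end of the path at M06-2X/def2-TZVP//B3LYP-D3(BJ)/def2-SVP in the gas phase. The blind forecast of 38.0 kcal/mol for the barrier in electronic energy above the minimum at the reactant end of the path at M06-2X/def2-TZVP//B3LYP-D3(BJ)/def2-SVP in the gas phase lies 22.0 kcal/mol under the calculated value.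

What does the new bond measure? The yardstick is C1-N9 measuring 1.54 Å at the product end of the path. Against that yardstick stands C1-N9 measuring 2.24 Å at the transition state. The forecast of 2.05 Å for C1-N9 is 0.19 Å shorter than the calculated value.

Length alone leaves the other bonds unexamined, and they need a common measure. The charges are IAO charges and the bond orders are of Wiberg's kind, in the IAO basis, at B3LYP-D3(BJ)/def2-SVP. What happens to the two atoms that join? The path opens with C1 with a charge of 0.21 e at the reactant end of the path and N9 with a charge of -0.19 e. The saddle point has C1 with a charge of 0.25 e at the transition state and N9 with a charge of -0.27 e.

How far has each bond come? The new bond carries a bond order of 0.41 for C1-N9, and C1-N9 stands at 46% of its change in bond order. The remaining three show a bond order of 1.22 for C1-C5, a bond order of 1.52 for C7-C5 and a bond order of 1.26 for C7-N9. As to the look of the saddle point, the blind forecast that the transition state would be late does not hold: this is a central transition state.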